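At the reactant end of the path two separate molecules face each other, and every bond is still as drawn. One is `COc1ccc([C:6]#[N+:9][O-:5])cc1`, in which the carbon C6 is attached to the methoxy-bearing benzene ring and is triply bonded to N9, which carries a formal positive charge and holds the formally negative oxygen O5. The other is `C[C:3]1=[CH:4]C1`, a three-membered carbon ring whose double bond joins C3, the carbon with the methyl group, to C4, the carbon with a hydrogen. The product is `COc1ccc([C:6]2=[N:9][O:5][C@@:3]3(C)C[C@@H:4]23)cc1`. Reading it against the two reactants shows what has to happen. C6-C4 forms and O5-C3 forms, so a five-membered ring of C6, N9, O5, C3 and C4 is closed, fused to the three-membered ring along the C3 to C4 edge. Within that new ring C6-N9 drops to a double bond and C4-C3 drops to a single bond. The formal charges on N9 and O5 are gone in the product.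

The drawn structures leave several things open. How many stages does the path have? Where on it does the transition state stand, and how high is it? How far apart are the atoms of the two new bonds at the two ends of the stretch in which the bonds change? At what point does each new bond reach the middle of its change?

Two conventions are needed for what comes next. Throughout, by bond order is meant the Wiberg bond order in the IAO basis. In addition, energies are given in electronic energy at B3LYP-D3(BJ)/def2-SVP in the gas phase, unless something else is named, and a barrier is counted from the complex of the two partners.

On the number of stages, the computed profile is plain: the path has a single stage. At the saddle point the reacting atoms form a ring of five atoms, the same five that make up the new ring of the product.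

The place to look near the reactant end is the pair of contacts between the two molecules, carbon to carbon on one side and oxygen to carbon on the other. In the calculation, 3% into the stretch of the path in which the bonds change, the electronic energy at B3LYP-D3(BJ)/def2-SVP in the gas phase stands at 8.9 kcal/mol above the complex of the two partners; C6-C4 is 2.53 Å long (bond order 0.07), O5-C3 is 2.63 Å long (0.05).

The next thing to look for is the top of the profile. According to the computed path, the transition state comes at 23% of the stretch of the path in which the bonds change. In the terms of the bond changes, judged by how far the bond changes have come, the transition state is early. The height of the saddle point comes out as a 12.4 kcal/mol barrier in electronic energy above the complex of the two partners at B3LYP-D3(BJ)/def2-SVP in the gas phase. A single-point energy on the same geometries gives a 14.7 kcal/mol barrier in electronic energy above the complex of the two partners at ωB97M-V/def2-TZVP//B3LYP-D3(BJ)/def2-SVP in the gas phase.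

Beyond the saddle point the question is where each new bond passes the midpoint of its own change. For the carbon-carbon contact, C6-C4 reaches half of its change at 40% of the stretch of the path in which the bonds change. For the oxygen-carbon contact, O5-C3 reaches half of its change at 53% of that stretch.

What remains is the product end, where the lengths and bond orders of the two new ring bonds are the quantities to read, along with the energy of the bicyclic framework. There, 98% into the stretch of the path in which the bonds change, the electronic energy at B3LYP-D3(BJ)/def2-SVP in the gas phase stands at 50.5 kcal/mol below the complex of the two partners; C6-C4 is 1.54 Å long (bond order 1.00), O5-C3 is 1.59 Å long (0.85).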